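`C[C@H:5]1[CH:4]=[C:6](c2ccncc2)[O:8]1`

A methyl group and one hydrogen sit on C5, one hydrogen sits on C4, and C6 carries a pyridine ring, bonded through the ring carbon para to the nitrogen. O8 has no substituent of its own: it is bonded to C5 and C6 and to nothing else. The whole step as drawn is `C[C@H:5]1[CH:4]=[C:6](c2ccncc2)[O:8]1>>C/[CH:5]=[CH:4]/[C:6](c1ccncc1)=[O:8]`.

What ring does the reactant contain? Follow the atoms from C5 to C4, from C4 to C6, from C6 to O8 and from O8 back to C5: the ring has four atoms, three carbons and one oxygen. Its double bond joins C4 and C6. C5 is the saturated ring carbon and the one stereocentre of the reactant.

What must change to reach the product? The drawn product holds no ring apart from the pyridine. It is an open chain: the methyl group on C5, a double bond between C5 and C4, then C6 as a ketone carbon bearing O8 and the pyridine ring. The atoms stay the same, so the product is an isomer of the reactant. One bond breaks and none forms. The new double bond is drawn trans, with the methyl group and C6 on opposite sides.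

What happens to the pyridine ring? It stands on C6 on both sides of the arrow, and its nitrogen takes part in no bond change. In the product C6 is bonded to the pyridine ring, C4 and O8, so the ketone group stands right next to the ring.

No structure was relaxed in a solvent: each number there rests on single points at the gas-phase geometries and is set against the gas phase; energies are electronic, at B3LYP-D3(BJ)/def2-SVP, the barrier counted from the minimum at the reactant end of the path; 0.5 kcal/mol or less counts as about the same.

For the opening of the ring in `C[C@H]1C=C(c2ccncc2)O1`, the calculation gives a barrier of 23.2 kcal/mol in the gas phase.

In the conductor-like model acetonitrile lowers the barrier by 1.6 kcal/mol and toluene lowers it by 0.8 kcal/mol.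

In SMD acetonitrile lowers the barrier by 1.3 kcal/mol and toluene lowers it by 0.6 kcal/mol.

Which of the two continuum models is used, the conductor-like one or SMD, moves the barrier by no more than 0.5 kcal/mol for either solvent.

By charge is meant the IAO charge.

The labelled atoms are the ring atoms of the reactant as drawn, C4, C5, C6 and O8: O8-C5 breaks, O8-C6 rises to a double bond, C4-C5 rises to a double bond and C6-C4 drops to a single bond.

Signs aside, the labelled atoms bear 0.17 e more charge at the transition state than at the reactant end of the path.

In every 100 steps computed alike whose labelled atoms bear over 0.10 e more charge, signs aside, at the transition state, acetonitrile in the conductor-like model lowers the barrier in 64, raises it in 15 and leaves it about the same in 21: this step belongs to the 64 with the lower barrier; in SMD acetonitrile lowers this step's barrier.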